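Look at the two reactions as drawn. Start with the propyl member, `COC[N:3]=[N+:8]=[N-:4].CCC/[CH:2]=[CH:1]/C>>CCC[C@@H:2]1[N:3](COC)[N:8]=[N:4][C@H:1]1C`: the azide carries a methoxymethyl group on N3, and the alkene has a methyl group on C1 and a propyl group on C2. Now the propanoyl member, `COC[N:3]=[N+:8]=[N-:4].CCC(=O)/[CH:2]=[CH:1]/C>>CCC(=O)[C@H:2]1[N:3](COC)[N:8]=[N:4][C@@H:1]1C`: the azide and the methyl group are unchanged, and C2 carries a propanoyl group, a ketone carbonyl joined directly to the double bond. Where does the change sit? On C2, an atom that gains a bond. Two bonds form in both members, N3-C2 and N4-C1, and they close a ring of five atoms.

What would you expect from these structures alone? The forecaster reasoned that the conjugated carbonyl would lower the empty orbital of the alkene and bring it into better match with the filled orbital of the azide. The forecaster expected the carbonyl to polarize the double bond and make C1 electrophilic. The forecaster judged that the propyl alkene would be a poorly matched partner without a conjugating acceptor. The forecaster concluded that the propanoyl member should have the clearly lower barrier, and that the gap should be the usual acceleration from a conjugated carbonyl.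

The setting, unless another is named: electronic energy, ωB97M-V/def2-TZVP//B3LYP-D3(BJ)/def2-SVP, the gas phase, with a barrier measured from the separated molecules. Which way does the pair go? The blind forecast that the propanoyl member would have the lower barrier holds: the barrier in electronic energy above the separated molecules at ωB97M-V/def2-TZVP//B3LYP-D3(BJ)/def2-SVP in the gas phase for the propyl member, 20.4 kcal/mol, is higher than that for the propanoyl member, 19.2 kcal/mol. As for the size of the gap, the blind forecast of 4.0 kcal/mol for the gap by which the propanoyl member would lie below the other, both barriers taken in electronic energy above the separated molecules at ωB97M-V/def2-TZVP//B3LYP-D3(BJ)/def2-SVP in the gas phase, came out 2.8 kcal/mol too large. From one member to the other, the barrier in electronic energy above the separated molecules at ωB97M-V/def2-TZVP//B3LYP-D3(BJ)/def2-SVP in the gas phase of the propyl member lies 1.2 kcal/mol above that of the propanoyl member.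

Now you look at each transition state. In both members the reacting atoms form a ring of five atoms. In the propanoyl member the carbonyl group on C2 is s-trans: its oxygen lies on the side of its bond to C2 away from the double bond C2-C1. By bond order is meant the Wiberg bond order in the IAO basis, at B3LYP-D3(BJ)/def2-SVP. Take N3-C2, on the changed atom, and then N4-C1: how far has each come? The two members are about the same in the mean share of their change in bond order that the two forming bonds have made, the share of its change in bond order that N3-C2 has made, the share of its change in bond order that N4-C1 has made and the synchronicity, all at the transition state. Where does the saddle point stand on the path? The transition state is early in both members. And where does the step end? The reaction energy in electronic energy between the separate, relaxed molecules of the two sides at ωB97M-V/def2-TZVP//B3LYP-D3(BJ)/def2-SVP in the gas phase for the propyl member, -34.4 kcal/mol, is lower than that for the propanoyl member, -30.6 kcal/mol. One more pair of barriers closes the case: the barrier in electronic energy above the separated molecules at B3LYP-D3(BJ)/def2-SVP in the gas phase for the propyl member, 14.2 kcal/mol, is higher than that for the propanoyl member, 12.7 kcal/mol.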